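`N#CC[CH2:8][C:9](=O)[CH:6]=[N+:5]=[N-:2]`

Take the bonds that have to be made and broken, C8-C6, C8-C9 and C6-N5, and read them off the reaction as drawn: `N#CC[CH2:8][C:9](=O)[CH:6]=[N+:5]=[N-:2]>>N#CC[CH2:8][CH:6]=[C:9]=O.[N:5]#[N:2]`. The step drawn here, read from left to right, is a Wolff rearrangement. What is the reactant? It is an open chain, `N#CC[CH2:8][C:9](=O)[CH:6]=[N+:5]=[N-:2]`, with a cyano group at one end and, at the other, a ketone carbon C9 that bears its oxygen, the methylene carbon C8 and C6. And what sits on C6? One hydrogen and a diazo group, with positively charged N5 bonded to C6 and negatively charged N2 at the end. C6-N5 breaks, N5-N2 rises to a triple bond, and N5 and N2 leave as dinitrogen, `N#N`. C8-C9 breaks and C8-C6 forms in the same step. What is new in `N#CC[CH2:8][CH:6]=[C:9]=O`? C9-C6 rises to a double bond: C9 bears two double bonds, one to C6 and one to oxygen, and C6 bears C8 and one hydrogen. Gas phase, electronic energies, barriers from the reactant at its lowest located minimum; the geometries come from B3LYP-D3(BJ)/def2-SVP. -5.7 kcal/mol: by so much this step's barrier moves from B3LYP-D3(BJ)/def2-SVP, 44.8 kcal/mol, to B3LYP-D3(BJ)/def2-TZVP, 39.1 kcal/mol. In its class, 107 steps computed alike, the same change comes to -5.7 kcal/mol in the median and to between -6.2 kcal/mol and -4.9 kcal/mol in eight of ten: this step lies inside that span. What to allow for on a next step of this class computed alike: 0.8 kcal/mol around the barrier at B3LYP-D3(BJ)/def2-SVP with the class's median added, as in eight of ten or more of these steps. On this step itself the barrier at B3LYP-D3(BJ)/def2-SVP lies 5.7 kcal/mol from the one at B3LYP-D3(BJ)/def2-TZVP; the median added brings it to 39.1 kcal/mol, 0.0 kcal/mol away: within the allowance. This step is itself among the 107 steps counted.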